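Bonds to make and break in `CO/[CH:7]=[CH:9]/[CH:1]=[CH2:2].C[N:8]=[O:3]>>CO[C@H:7]1[CH:9]=[CH:1][CH2:2][N:8](C)[O:3]1`: C2-N8 and C7-O3 are the two that form, nothing is cut outright, and four bonds already present change order. The step drawn here, read from left to right, is a hetero-Diels-Alder reaction of a diene with a heterodienophile.

The diene is `[CH2:2]=[CH:1]/[CH:9]=[CH:7]/OC`: four carbons in a row, C7, C9, C1, C2, with double bonds drawn at C9-C7 and C2-C1 and a single bond at C1-C9. C2 is a bare methylene end, with two hydrogens and nothing else. C7 carries one hydrogen and a methoxy group, attached through its oxygen. The heterodienophile is `C[N:8]=[O:3]`, nitrosomethane: N8 is double-bonded to O3, a methyl group sits on N8, and O3 carries nothing further. Neither molecule has a formal charge as drawn.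

The nitrogen-oxygen unit bridges the two outer carbons of the diene, with nitrogen going to the methylene end and oxygen to the carbon that bears the methoxy group. C2-N8 forms and C7-O3 forms. C9-C7 drops to a single bond, C2-C1 drops to a single bond, C1-C9 rises to a double bond, and N8-O3 drops to a single bond. At the saddle point the reacting atoms form a ring of six atoms, and the transition state is exo.

The product `CO[C@H:7]1[CH:9]=[CH:1][CH2:2][N:8](C)[O:3]1` has a new six-membered ring that contains N8 and O3 as neighbours. C7 now bears two oxygens, the methoxy oxygen and O3, plus its hydrogen, and is drawn as a stereocentre. N8 now bears the methyl group, C2 and O3.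

Electronic energies in the gas phase, barriers from the separated molecules; both levels on geometries from B3LYP-D3(BJ)/def2-SVP. From B3LYP/def2-SVP to B3LYP-D3(BJ)/def2-SVP this step's barrier goes from 16.2 kcal/mol to 9.9 kcal/mol: by -6.3 kcal/mol. The class's own record, 638 steps computed alike: a median move of -7.2 kcal/mol, eight of ten from -8.9 kcal/mol to -6.0 kcal/mol: this step lies inside that span. A next step of this class computed alike: its barrier at B3LYP/def2-SVP plus the class's median, give or take 1.7 kcal/mol, is what to expect at B3LYP-D3(BJ)/def2-SVP: it held in eight of ten or more of these steps. Tried on this step: 9.0 kcal/mol expected, 9.9 kcal/mol found at B3LYP-D3(BJ)/def2-SVP: off by 0.9 kcal/mol, inside the allowance. This step's barrier is better taken from ωB97M-V/def2-TZVP, which on the same geometries gives 19.7 kcal/mol.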